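Take `[cH:7]1[c:5]([c:1](ccc1-c1n2ccc(C(F)(F)F)nc2nc1)F)-[c:8]1[c:3]([C:6]#N)ccc([cH:4]1)F`, molecule A, and start at the groups around the bond C8-C5. Of the four atoms beside the axis of molecule A, C4 bears a hydrogen, C3 bears a cyano group, C7 bears a hydrogen and C1 bears a fluorine. Away from that bond, a further fluorine sits on the carbon beside C4, and the ring of C5 carries a fused pair of rings, one five-membered and one six-membered, with a trifluoromethyl group on the six-membered ring.

Now take `[c:9]1([C:10]#N)nn[nH:18][c:17]1-[c:15]1[c:13]([cH:12]cc[cH:11]1)-[c:20]1ccc(Cn2c(CCCC)nc(Cl)c2CO)c[cH:16]1`, molecule B, and read the bond C15-C17 the same way. Next to the axis of molecule B, C13 bears an aryl ring, C11 bears a hydrogen, C9 bears a cyano group and N18 bears a hydrogen. Farther out, the benzene ring at C20 carries a methylene link to a five-membered ring with butyl, chloro and hydroxymethyl groups.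

All the figures below have a single origin. A neural network potential named OrbMol v2 supplied geometries and energies. What do the two molecules share at the moving part? The step, each time, is a biaryl-type turn through the plane. Each moving bond is a single bond between aromatic rings. What differs there? Molecule A joins two six-membered rings, whereas molecule B joins a six-membered ring to a five-membered ring with three nitrogens.

Watch molecule A go through the turn. Going through the plane brings C3 of molecule A past C7 and C4 past C1. The angle between the two ring planes of molecule A goes from about 50° before the turn to 5° at the saddle and to about 55° after the turn. How near do the atoms come? Where C3 of molecule A passes C7, C6···H7 closes to 2.09 Å at the saddle.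

Now watch molecule B. In the flat form of molecule B C13 lines up with N18, and C11 with C9. At the transition state the twist about C15-C17 of molecule B comes to 0°; it is about 45° before the turn and about 40° after the turn. The dihedral angle C13-C15-C17-C9 of molecule B measures 180° at the transition state. And how near do the atoms come here? Where C13 of molecule B passes N18, the nearest approach is C20···H18 at 2.26 Å. Where C11 of molecule B passes C9, the nearest approach is H11···C10 at 2.33 Å. C15-C17 of molecule B moves from 1.47 Å through 1.48 Å in the transition state to 1.47 Å. The angle C15-C17-N18 of molecule B reads 126° at the transition state, against 126° before the turn and 125° after the turn. What else moves? The group joined through C20-C13 of molecule B turns as well. The potential was trained to match ωB97M-V/def2-TZVPD.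

What does each turn cost? The scale is gas-phase electronic energy, from the starting minimum. You read a barrier of 9.8 kcal/mol for molecule A and a barrier of 2.4 kcal/mol for molecule B. Each barrier comes from one starting conformer only. Counted from the start, the final form of molecule A is 3.8 kcal/mol higher. The end of molecule B lies at 0.4 kcal/mol against the start, which counts as level. Molecule A has the higher barrier, 7.4 kcal/mol above that of molecule B. Look back at the two drawings. These are different molecules, so a gap in barrier need not come from the axis alone. Keep a last limit in mind as you leave them. Each molecule has one computed saddle point here, and more may exist.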